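What does the choice of calculation do to the barrier of this ring closure, and what do I allow for on a next step of the same class?

Let us begin with the groups on the reacting atoms in the drawing, `CO[C:5](=[O:2])[N-:8][N+:3]#[C:7]c1ccc([N+](=O)[O-])cc1>>CO[c:5]1[o:2][c:7](-c2ccc([N+](=O)[O-])cc2)[n:3][n:8]1`. C7 carries a phenyl ring with a nitro group para to it, and a triple bond joins C7 to N3. C5 is a carbonyl carbon: it holds O2 by a double bond, and a methoxy group and N8 by single bonds. N3 bears the formal positive charge, N8 bears the formal negative charge, and a single bond joins the two nitrogens.

The step drawn here, read from left to right, is a ring closure of an N-acyl nitrile imine to a 1,3,4-oxadiazole. The ring closes through the carbonyl oxygen of the alkoxycarbonyl group on nitrogen, not through that group's alkoxy oxygen.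

In the reactant `CO[C:5](=[O:2])[N-:8][N+:3]#[C:7]c1ccc([N+](=O)[O-])cc1` the chain O2, C5, N8, N3, C7 is open, and its two ends, O2 and C7, are unbonded. C7-O2 forms and closes the chain on itself. Along the chain, C5-O2 drops to a single bond, N8-C5 rises to a double bond, and C7-N3 drops from a triple to a double bond. Written with localised bonds, the product `CO[c:5]1[n:8][n:3][c:7](-c2ccc([N+](=O)[O-])cc2)[o:2]1` is a five-membered ring with no formal charges. C7 now holds O2, N3 and the aryl ring; C5 now holds O2, N8 and the methoxy group.

Geometries from B3LYP-D3(BJ)/def2-SVP; on them electronic energies in the gas phase, barriers from the reactant at its lowest located minimum. From B3LYP-D3(BJ)/def2-SVP to ωB97M-V/def2-TZVP this step's barrier goes from 11.2 kcal/mol to 9.1 kcal/mol: by -2.1 kcal/mol. The class's own record, 102 steps computed alike: a median move of -1.7 kcal/mol, eight of ten from -2.3 kcal/mol to -1.4 kcal/mol: this step lies inside that span. Take the barrier at B3LYP-D3(BJ)/def2-SVP of a next step computed alike and add the median of its class; the barrier at ωB97M-V/def2-TZVP should lie within 0.6 kcal/mol of that: of the steps counted, eight of ten or more bear that out. Taken as it is, this step's barrier at B3LYP-D3(BJ)/def2-SVP misses the one at ωB97M-V/def2-TZVP by 2.1 kcal/mol; with the median added the sum reads 9.5 kcal/mol and misses by 0.4 kcal/mol: within the allowance. None of the 102 steps counted is this step.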